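The question is how far along its path the saddle point of this step lies, and where that position stands among the steps of its class. At the reactant end of the path, before any bond has started to change, there are two molecules, `O=c1ccc(-c2ccccc2)co1` and `C#CCO`. The whole step, with its reacting atoms labelled, is `O=c1o[cH:8][c:2](-c2ccccc2)[cH:6][cH:9]1.OC[C:3]#[CH:5]>>O=C1O[C@@H:8]2[C:2](c3ccccc3)=[CH:6][C@H:9]1[C:3](CO)=[CH:5]2`. The step drawn here, read from left to right, is a Diels-Alder reaction of a 2-pyrone with an alkyne.

The pyrone is a six-membered ring of five carbon atoms and one oxygen atom, with a carbonyl group on the carbon next to the ring oxygen. The four ring atoms that react form the chain C8, C2, C6, C9. Written with alternating bonds, the ring has double bonds at C2-C8 and C9-C6, with a single bond at C6-C2 between them. C8 carries one hydrogen and is bonded to the ring oxygen. C2 carries the phenyl group. C6 carries one hydrogen. C9 carries one hydrogen and is bonded to the carbonyl carbon. The alkyne is a terminal one: C3 carries the hydroxymethyl group, and C5 carries one hydrogen.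

Two bonds form, both between carbon atoms. C9-C3 forms, joining the ring carbon beside the carbonyl group to the alkyne carbon that carries the hydroxymethyl group. C8-C5 forms, joining the ring carbon beside the ring oxygen to the alkyne carbon that carries the hydrogen. No bond breaks in the step as drawn. C6-C2 rises to a double bond, now bearing the phenyl group at its C2 end. C9-C6 drops to a single bond, and C2-C8 drops to a single bond. C3-C5, a triple bond in the alkyne, becomes a double bond.

In the product, C8 and C9 are the two bridgehead carbons, each with one hydrogen. Three bridges of two atoms link them: the ring oxygen with the carbonyl carbon, C2 with C6, and C5 with C3. The phenyl group on C2 stands next to C8, and the hydroxymethyl group on C3 stands next to C9.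

Counted from the complex of the two partners, the energies are electronic, at B3LYP-D3(BJ)/def2-SVP in the gas phase; how far a bond has come is measured by the share made of its change in Wiberg bond order from end to end of the path. 22.0 kcal/mol is the barrier, -35.3 kcal/mol the reaction energy. The saddle point has C9-C3 at 2.39 Å (bond order 0.25) and C8-C5 at 2.09 Å (bond order 0.40). 33%: so far, on the mean, the two forming bonds have come at the saddle point; over 157 steps of the class, computed alike, the median is 33%, and the middle eight tenths run from 31% to 35%: this step lies inside that span. Cut in two at their median reaction energy, -31.9 kcal/mol, these steps part so: the more downhill half has its saddle points at a median of 32%, the other half at 34%: in this class the bonds have come less far at the saddle points of the more downhill steps; this step is of the more downhill half. Beside two other classes computed alike, from the most downhill on, each with its median reaction energy and the median of how far the bonds have come at its saddle points: a 1,3-dipolar cycloaddition of a nitrile imine to a carbonyl group, 54 steps: -42.9 kcal/mol, 26%; this step's class, 157 steps: -31.9 kcal/mol, 33%; a retro-Diels-Alder loss of an alkene from a bicyclooctadiene to an arene, 114 steps: -5.2 kcal/mol, 51%. In this step's class the bonds have come within 2 points of the class's median in eight of ten or more of the steps: so much to allow for on a next step of the class; less far the more downhill that next step is.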